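`C/C=N\N[C:3]1(O)[O:1][NH:2]1`

Three atoms carry the change: C3, O1 and N2, the small ring of `C/C=N\N[C:3]1(O)[O:1][NH:2]1`. I read what hangs on C3. A hydroxyl group, the hydrazone nitrogen, and the two ring atoms. In the product `[H]/[O+]=[C:3](\N/N=C\C)[NH:2][O-:1]` the ring is open. C3-O1 breaks. O1 stays on N2 and is drawn with a negative charge, while the hydroxyl oxygen on C3 is drawn with a positive one. One bond is cut, none forms, and the reacting atoms make a ring of three at the transition state.

How high is the climb? And how long does a molecule wait before going over the barrier?

I fix the convention: the level is ωB97M-V/def2-TZVP//B3LYP-D3(BJ)/def2-SVP in the gas phase and the energies are given in free energy (low modes after Grimme, 1 M), unless something else is named; a barrier is counted from the minimum at the reactant end of the path. For the ring opening the calculation finds a barrier of 29.0 kcal/mol in free energy (low modes after Grimme, 1 M) above the minimum at the reactant end of the path at ωB97M-V/def2-TZVP//B3LYP-D3(BJ)/def2-SVP in the gas phase.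

Now I turn that into time. A rate constant here is what transition state theory makes of such a barrier at one temperature, for the gas phase. A half-life is the time after which half of the starting molecules are left at that rate constant.

I take the colder temperature. Transition state theory returns an Eyring rate constant of 3.5 x 10^-9 s-1 at 298.15 K (25 °C), from the free energy (low modes after Grimme, 1 M) barrier carried to that temperature. That yields a half-life of 6.2 y at 298.15 K (25 °C), from the free energy (low modes after Grimme, 1 M) barrier carried to that temperature. This is a time counted in years.

I take the hotter temperature. There I get an Eyring rate constant of 7.8 x 10^-6 s-1 at 353 K (80 °C), from the free energy (low modes after Grimme, 1 M) barrier carried to that temperature, which corresponds to a half-life of 24.5 h at 353 K (80 °C), from the free energy (low modes after Grimme, 1 M) barrier carried to that temperature. That is about a day.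

Where does the wait come to an hour? The computed barrier points to a temperature of 109 °C at which the half-life comes to one hour.

I hold all these times with caution.

None of these times is sharper than the barrier behind it, and a barrier at this level may be off by 3 to 5 kcal/mol, which at room temperature is a factor of about 160 to 4,600 in rate.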